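The forecaster had the two structures in front of it, the bonds that change, the level and the medium. It could see no number of the calculation: no energy, no bond length, no bond order.

What is drawn? The step is `C[C:4]1=[N+:8]([O-:6])CCC1.C[C:9](CO)=[CH2:7]>>C[C@@:4]12CCC[N:8]1[O:6][CH2:7][C@:9]2(C)CO`. As drawn, from left to right, this step is a 1,3-dipolar cycloaddition of a nitrone to an alkene. Partner A is `C[C:4]1=[N+:8]([O-:6])CCC1`, which bears C4, O6 and N8, and partner B is `[CH2:7]=[C:9](C)CO`, which bears C7 and C9.

Which atoms take part? In partner A, C4 carries a methyl group and belongs to a five-membered ring that also holds N8. O6 is bonded to N8, with the formal negative charge on O6 and the formal positive charge on N8. In partner B, C9 carries a methyl group and a hydroxymethyl group, and C7 is a terminal methylene. Two bonds form: C4-C9 and O6-C7. C4-N8 drops to a single bond, and C9-C7 drops to a single bond. The product is `C[C@:9]1(CO)[CH2:7][O:6][N:8]2CCC[C@:4]21C`, in which C4 and C9 are neighbouring carbons that bear no hydrogen.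

How high should the climb be? The forecaster reasoned that the alkene offered only weak donation from its methyl group and no strong acceptor. It expected no strong polarization to speed the step. It expected the substituents meeting at C4 and C9 to push the barrier up a little, and it guessed its figure from that.

How long should the new bonds be at the saddle point? The forecaster reasoned that a bond between two such substituted carbons would be costly to make. It expected C4-C9 to be clearly the longer of the two. O6-C7 should be the shorter one, since it joins a bare methylene end to the small oxygen end.

What should the transition state look like? The forecaster pictured both new bonds as partly made, and it concluded that the transition state would be central.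

How high is the climb in the calculation? The setting, unless another is named: electronic energy, ωB97M-V/def2-TZVP//B3LYP-D3(BJ)/def2-SVP, the gas phase, with a barrier measured from the separated molecules. The distortion of the two partners enters the account, with the interaction between them beside it. The 22.0 kcal/mol of electronic energy to distort partner A, the 16.7 kcal/mol of electronic energy to distort partner B and the electronic interaction energy of -23.7 kcal/mol between them add up to the barrier of 15.0 kcal/mol in electronic energy above the separated molecules at B3LYP-D3(BJ)/def2-SVP in the gas phase. The final figure for the climb is a barrier of 19.8 kcal/mol in electronic energy above the separated molecules at ωB97M-V/def2-TZVP//B3LYP-D3(BJ)/def2-SVP in the gas phase. The blind forecast of 16.0 kcal/mol for the barrier in electronic energy above the separated molecules at ωB97M-V/def2-TZVP//B3LYP-D3(BJ)/def2-SVP in the gas phase came out 3.8 kcal/mol too low.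

Which pairing of frontier orbitals has the narrower gap? The gap from the HOMO of partner B to the LUMO of partner A at B3LYP-D3(BJ)/def2-SVP, 6.8 eV, is larger than the gap from the HOMO of partner A to the LUMO of partner B at B3LYP-D3(BJ)/def2-SVP, 5.6 eV.

Where does the path end? Its far end brings a reaction energy of -24.7 kcal/mol in electronic energy between the separate, relaxed molecules of the two sides at ωB97M-V/def2-TZVP//B3LYP-D3(BJ)/def2-SVP in the gas phase.

How many stages lie on the way there? The path runs in one stage.

What do the new bonds look like at the saddle point? The carbon side of the ring in the making shows C4-C9 at 2.23 Å at the transition state. The forecast of 2.35 Å for C4-C9 came out 0.12 Å too long, which counts as a hit. On the oxygen side the optimised structure has O6-C7 at 1.96 Å. The forecast of 2.10 Å for O6-C7 came out 0.14 Å too long, which counts as a hit. The finished bonds appear as C4-C9 at 1.60 Å at the product end of the path and O6-C7 at 1.43 Å.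

How far along is the transition state? By bond order is meant the Wiberg bond order in the IAO basis, by charge the IAO charge, at B3LYP-D3(BJ)/def2-SVP. The new bonds stand at a C4-C9 bond order of 0.40 at the transition state and an O6-C7 bond order of 0.45. Among the bonds already present in the partners, the same structure has a C4-N8 bond order of 1.27, a C9-C7 bond order of 1.41 and an N8-O6 bond order of 1.19. C4-C9 has covered 43% of the way to its product bond order, and O6-C7 has covered 47% of the way to its product bond order. At the transition state, O6-C7 and C4-C9 are about equally far along. The two new bonds together come with a synchronicity of 0.95 at the transition state. On average the two forming bonds stand at 45% of their change in bond order at the transition state. The blind forecast that the transition state would be central holds: the transition state is central.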